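Right, the bonds. The step as drawn is `O=C1CC/[N+:4](=[CH:6]\c2ccccc2)[N-:7]1.C[CH:5]=[O:3]>>C[C@@H:5]1[C@@H:6](c2ccccc2)[N:4]2CCC(=O)[N:7]2[O:3]1`. C6-C5 forms and N7-O3 forms. C6-N4 drops to a single bond. C5-O3 drops to a single bond. N4 carries the formal positive charge and N7 the formal negative charge, and both stand in the ring of `O=C1CC/[N+:4](=[CH:6]\c2ccccc2)[N-:7]1`. C6 bears the phenyl group. C5 bears the methyl group, and with O3 it makes up the carbonyl group of `CC=O`. The product carries a new five-membered ring.

As drawn, from left to right, this step is a 1,3-dipolar cycloaddition of an azomethine imine to a carbonyl group. This way round is one of two ways in which these two partners could add; calculation alone does not settle which way such partners take in an experiment.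

The saddle point I am following has the exo shape. How high is it? Which kind of energy do I quote? How far does the number move with the method and the medium? I fix my convention now: unless something else is named, barriers are counted from the separated molecules and given in electronic energy, in the gas phase, at ωB97M-V/def2-TZVP//B3LYP-D3(BJ)/def2-SVP. On that footing, the calculation finds a barrier that comes to 20.9 kcal/mol above the separated molecules, in electronic energy at ωB97M-V/def2-TZVP//B3LYP-D3(BJ)/def2-SVP in the gas phase.

Now I go through the kinds of energy, one at a time. Zero-point energy is the vibrational energy a molecule keeps even at absolute zero. With it I get a barrier that comes to 22.7 kcal/mol above the separated molecules, in electronic energy with zero-point energy at ωB97M-V/def2-TZVP//B3LYP-D3(BJ)/def2-SVP in the gas phase. Enthalpy comes next, and I write down a barrier that comes to 21.7 kcal/mol above the separated molecules, in enthalpy at ωB97M-V/def2-TZVP//B3LYP-D3(BJ)/def2-SVP in the gas phase. Free energy is the next switch, and I commit to a barrier that comes to 36.0 kcal/mol above the separated molecules, in free energy (harmonic, 1 atm) at ωB97M-V/def2-TZVP//B3LYP-D3(BJ)/def2-SVP in the gas phase. Then the low modes: I take a barrier that comes to 36.2 kcal/mol above the separated molecules, in free energy (low modes after Grimme, 1 atm) at ωB97M-V/def2-TZVP//B3LYP-D3(BJ)/def2-SVP in the gas phase. The standard state is my last switch here. I now have a barrier that comes to 34.1 kcal/mol above the separated molecules, in free energy (harmonic, 1 M) at ωB97M-V/def2-TZVP//B3LYP-D3(BJ)/def2-SVP in the gas phase, and beside it a barrier that comes to 34.3 kcal/mol above the separated molecules, in free energy (low modes after Grimme, 1 M) at ωB97M-V/def2-TZVP//B3LYP-D3(BJ)/def2-SVP in the gas phase.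

Next I keep the structures and change the method. Level after level on the same structures (the saddle point and the minima on both sides, from B3LYP-D3(BJ)/def2-SVP), the barrier in electronic energy above the separated molecules in the gas phase reads 20.6 kcal/mol at B3LYP-D3(BJ)/def2-SVP, 19.3 kcal/mol at B3LYP-D3(BJ)/6-31G(d), 21.6 kcal/mol at PBE0-D3(BJ)/def2-TZVP, 19.2 kcal/mol at ωB97X-D/def2-SVP and 20.9 kcal/mol at ωB97M-V/def2-TZVP. I take the shifts one at a time. With B3LYP-D3(BJ)/def2-SVP as the reference, B3LYP-D3(BJ)/6-31G(d)//B3LYP-D3(BJ)/def2-SVP gives a barrier, counted from the separated molecules, that is 1.3 kcal/mol lower, in electronic energy in the gas phase. Next, with B3LYP-D3(BJ)/def2-SVP as the reference, PBE0-D3(BJ)/def2-TZVP//B3LYP-D3(BJ)/def2-SVP moves the barrier, counted from the separated molecules, by no more than 1.0 kcal/mol, in electronic energy in the gas phase: the two values count as about the same. Then, with B3LYP-D3(BJ)/def2-SVP as the reference, ωB97X-D/def2-SVP//B3LYP-D3(BJ)/def2-SVP gives a barrier, counted from the separated molecules, that is 1.4 kcal/mol lower, in electronic energy in the gas phase.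

The medium is my last question on the barrier. At B3LYP-D3(BJ)/def2-SVP, in electronic energy, a conductor-like polarizable continuum model of toluene in place of the gas phase raises the barrier, counted from the separated molecules, by 2.7 kcal/mol, and at B3LYP-D3(BJ)/def2-SVP, in electronic energy, the SMD (solvation model based on density) continuum model of toluene in place of the gas phase raises the barrier, counted from the separated molecules, by 2.9 kcal/mol. I move on to the second solvent. At B3LYP-D3(BJ)/def2-SVP, in electronic energy, a conductor-like polarizable continuum model of acetonitrile in place of the gas phase raises the barrier, counted from the separated molecules, by 5.1 kcal/mol, and at B3LYP-D3(BJ)/def2-SVP, in electronic energy, the SMD (solvation model based on density) continuum model of acetonitrile in place of the gas phase raises the barrier, counted from the separated molecules, by 4.7 kcal/mol.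

Where does the step lead? I note a reaction energy that comes to 28.1 kcal/mol between the minima at the two ends of the path, in electronic energy at B3LYP-D3(BJ)/def2-SVP in the gas phase. I close on a reaction energy that comes to 18.7 kcal/mol between the minima at the two ends of the path, in electronic energy at ωB97M-V/def2-TZVP//B3LYP-D3(BJ)/def2-SVP in the gas phase.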